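Which bond has to be made, and which has to be broken, between the labelled atoms of `C/[N:2]=[C:6](\c1cccc([N+](=O)[O-])c1)[N:8]=[N+:4]=[N-:7]>>C[n:2]1[c:6](-c2cccc([N+](=O)[O-])c2)[n:8][n:4][n:7]1`? The step drawn here, read from left to right, is an azide-tetrazole ring closure.

One bond forms, N2-N7, and the drawing breaks none. N2 is the nitrogen of the double bond N2-C6, and N7 is the terminal nitrogen of the azide chain N8, N4, N7.

What is the reactant? It is one open-chain molecule. C6 has three partners: N2, N8 of the azide group, and a phenyl ring that bears a nitro group meta to C6. N2 carries a methyl group. As drawn, the methyl group and the phenyl ring stand on the same side of N2-C6, and the azide group stands on the other. Within the azide chain, N4 bears a formal positive charge and N7 a formal negative one.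

What is the product? It is a tetrazole, an isomer of the reactant: a five-membered ring of four nitrogen atoms and one carbon atom. N4 and N7 bear no formal charge in it.

What becomes of the bonds at C6? Written with localized bonds, the ring has a single bond between N2 and C6 and a double bond between C6 and N8. N2-C6 drops to a single bond, and C6-N8 rises to a double bond.

The structures are the gas-phase ones throughout, and a solvent model is laid on them in single-point calculations; barriers are told in electronic energy, at B3LYP-D3(BJ)/def2-SVP; each barrier stands above the reactant at its lowest located minimum. This step's barrier is 13.0 kcal/mol in the gas phase and 12.7 kcal/mol in a conductor-like polarizable continuum model of acetonitrile, a shift of -0.3 kcal/mol with the change of medium. Looking at all 414 counted steps of this class, the shifts centre on a median of -1.2 kcal/mol, with eight of ten inside -1.8 kcal/mol to -0.5 kcal/mol; this step is one of the counted; it lies above that span. If a further step of this class is in question, take 1.2 kcal/mol off the value in the gas phase, and the result estimates that step's barrier in the conductor-like model of acetonitrile; the margin that goes with the estimate is 0.7 kcal/mol (so far does the span reach from its median); what the margin covers is the shift's spread among the counted steps, not a model's error; more than half of the median shift is margin here (0.7 kcal/mol of 1.2 kcal/mol): the direction carries to a further step, the size much less so. With this step's own numbers the rule reads 13.0 kcal/mol less 1.2 kcal/mol, or 11.8 kcal/mol; the barrier computed in the conductor-like model of acetonitrile is 12.7 kcal/mol, so that 0.9 kcal/mol lies between the two, outside the margin; with nothing taken off the gap would be 0.3 kcal/mol: on this step the rule does worse than leaving the barrier as it is.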